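In `C=N[C:5](=[O:9])[CH:1](O)[C:8](=C)C>>C=N[C:5]1([C:8](=C)C)[O:9][CH:1]1O`, C1 carries a hydroxyl group and stands between a carbonyl group and an alkene carbon. A carbon-carbon bond forms, a carbon-oxygen bond forms, a carbon-carbon bond breaks and a carbon-oxygen double bond becomes a single bond: this pattern the step shares with the other members of its class, steps that start from one molecule, all from two public data sets, all recomputed at one level. For the class it counts which bonds change and which of them share an atom, nothing else in the molecule; no member has more than 10 non-hydrogen atoms.

The reactant is an open chain. C1 carries one hydrogen beside its hydroxyl group. C5 is the carbonyl carbon, double-bonded to O9, and its other neighbour beyond C1 is a nitrogen that holds a methylene end by a double bond. C8 is the alkene carbon, and it bears a methyl group and a methylene end by a double bond. C1 and C5 are neighbours in the reactant, while C8 sits one bond from C1 and two bonds from C5. In the step, C1-C8 breaks and C5-C8 forms, which shifts the alkenyl group from C1 onto C5. C1-O9 forms, and C5-O9 drops to a single bond. The reacting atoms C1, C5, C8 and O9 form a ring of four atoms at the saddle point. What is new in the product is a three-membered ring of C1, C5 and O9, an epoxide whose C5 holds the nitrogen and the alkenyl group and whose C1 holds the hydroxyl group and one hydrogen.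

The two barriers are taken from the minimum at the reactant end of the path; one level serves throughout, B3LYP-D3(BJ)/def2-SVP in the gas phase, for geometries and harmonic frequencies too; in this class one molecule passes through the saddle point. At absolute zero the vibrations still hold energy, the zero-point energy; its change up to the saddle point corrects the electronic barrier. -1.7 kcal/mol: that is the correction of this step, whose barrier is 68.3 kcal/mol in electronic energy and 66.6 kcal/mol with zero-point energy. 118 of this class's steps give a median correction of -2.3 kcal/mol; their middle four fifths span -3.8 kcal/mol to -1.5 kcal/mol; the step told here lies inside that range. The rule to carry over: electronic barrier less 2.3 kcal/mol gives the barrier with zero-point energy, within 1.5 kcal/mol for at least four in five counted steps. Tried on this step: 68.3 kcal/mol with 2.3 kcal/mol taken off comes to 66.0 kcal/mol; the calculation gives 66.6 kcal/mol: 0.6 kcal/mol off, inside the margin.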